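I look at `CC(C)(C)C1(C)C[C:4](=[O+:2][O-:7])C1>>CC(C)(C)C1(C)C[C:4]2(C1)[O:2][O:7]2` and start with the bonds: C4-O7 forms, and C4-O2 drops to a single bond. Nothing is drawn as breaking. O2 and O7 stay joined to each other, and C4 keeps its two ring neighbours. C4 belongs to a four-membered carbon ring, and the ring carbon two bonds away from it carries a methyl group and a tert-butyl group. On the left O2 carries the plus charge and O7 the minus charge. On the right no atom has a formal charge, and C4, O2 and O7 make a three-membered ring.

As drawn, from left to right, this step is a closure of a carbonyl oxide to a dioxirane.

Now I pin down what the numbers stand on. The saddle point and the minima on both sides were optimised at B3LYP-D3(BJ)/def2-SVP. Every other level I use is a single point on those geometries. Three things are open. How high is the barrier to this closure? What is the reaction energy? How far do both numbers differ from level to level?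

I fix the convention before any number. Unless something else is named, barriers are counted from the reactant at its lowest located minimum and given in electronic energy, in the gas phase, at B3LYP-D3(BJ)/def2-SVP. The calculation gives a barrier that comes to 19.8 kcal/mol in electronic energy above the reactant at its lowest located minimum at B3LYP-D3(BJ)/def2-SVP in the gas phase. At the product end I note a -21.5 kcal/mol reaction energy in electronic energy between the reactant and the product, each at its lowest located minimum at B3LYP-D3(BJ)/def2-SVP in the gas phase.

I keep the same family of levels and change the basis set. On the same geometries I now get a barrier that comes to 19.0 kcal/mol in electronic energy above the reactant at its lowest located minimum at B3LYP-D3(BJ)/def2-TZVP//B3LYP-D3(BJ)/def2-SVP in the gas phase. Beside it I write down a -18.7 kcal/mol reaction energy in electronic energy between the reactant and the product, each at its lowest located minimum at B3LYP-D3(BJ)/def2-TZVP//B3LYP-D3(BJ)/def2-SVP in the gas phase. From B3LYP-D3(BJ)/def2-SVP to B3LYP-D3(BJ)/def2-TZVP//B3LYP-D3(BJ)/def2-SVP the barrier, counted from the reactant at its lowest located minimum, moves by 0.8 kcal/mol: the two values count as about the same; both barriers are in electronic energy in the gas phase.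

I take one more level from this family. On those geometries I next get a barrier that comes to 18.6 kcal/mol in electronic energy above the reactant at its lowest located minimum at B3LYP/6-31G(d)//B3LYP-D3(BJ)/def2-SVP in the gas phase. For the product end I get a -21.8 kcal/mol reaction energy in electronic energy between the reactant and the product, each at its lowest located minimum at B3LYP/6-31G(d)//B3LYP-D3(BJ)/def2-SVP in the gas phase. From B3LYP-D3(BJ)/def2-SVP to B3LYP/6-31G(d)//B3LYP-D3(BJ)/def2-SVP the barrier, counted from the reactant at its lowest located minimum, falls by 1.2 kcal/mol; both barriers are in electronic energy in the gas phase.

Now I turn to another functional and take its two basis sets one after the other. The first basis set brings a barrier that comes to 19.5 kcal/mol in electronic energy above the reactant at its lowest located minimum at M06-2X/6-31G(d)//B3LYP-D3(BJ)/def2-SVP in the gas phase. I set beside it a -29.7 kcal/mol reaction energy in electronic energy between the reactant and the product, each at its lowest located minimum at M06-2X/6-31G(d)//B3LYP-D3(BJ)/def2-SVP in the gas phase. From B3LYP-D3(BJ)/def2-SVP to M06-2X/6-31G(d)//B3LYP-D3(BJ)/def2-SVP the barrier, counted from the reactant at its lowest located minimum, moves by 0.3 kcal/mol: the two values count as about the same; both barriers are in electronic energy in the gas phase. The second basis set brings a barrier that comes to 19.7 kcal/mol in electronic energy above the reactant at its lowest located minimum at M06-2X/6-311+G(d,p)//B3LYP-D3(BJ)/def2-SVP in the gas phase. I pair it with a -25.9 kcal/mol reaction energy in electronic energy between the reactant and the product, each at its lowest located minimum at M06-2X/6-311+G(d,p)//B3LYP-D3(BJ)/def2-SVP in the gas phase. From B3LYP-D3(BJ)/def2-SVP to M06-2X/6-311+G(d,p)//B3LYP-D3(BJ)/def2-SVP the barrier, counted from the reactant at its lowest located minimum, moves by 0.1 kcal/mol: the two values count as about the same; both barriers are in electronic energy in the gas phase.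

One functional remains, with one basis set. It brings a barrier that comes to 17.1 kcal/mol in electronic energy above the reactant at its lowest located minimum at ωB97M-V/def2-TZVP//B3LYP-D3(BJ)/def2-SVP in the gas phase. Its product end brings a -25.3 kcal/mol reaction energy in electronic energy between the reactant and the product, each at its lowest located minimum at ωB97M-V/def2-TZVP//B3LYP-D3(BJ)/def2-SVP in the gas phase. From B3LYP-D3(BJ)/def2-SVP to ωB97M-V/def2-TZVP//B3LYP-D3(BJ)/def2-SVP the barrier, counted from the reactant at its lowest located minimum, falls by 2.7 kcal/mol; both barriers are in electronic energy in the gas phase.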